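I start with what the forecaster had: two structures, the bonds that change, the level and the medium. It had none of the calculated numbers. I write the step down as drawn: `CC[S:6]CC(=O)OC.C[C:3](=[O:9])[O:1][OH:4]>>CC[S@@:6](CC(=O)OC)=[O:4].C[C:3]([OH:9])=[O:1]`. As drawn, from left to right, this step is an oxidation of a sulfide or thiophene at sulfur by a peracid. The barrier is computed for the neutral sulfide and the neutral peracid in the gas phase, so it gives no rate, and this step alone does not show how a sulfide compares with its sulfoxide. Partner A is `CC[S:6]CC(=O)OC`, which bears S6, and partner B is `C[C:3](=[O:9])[O:1][OH:4]`, which bears O1, H4, C3, O4 and O9.

I read the drawing before anything else. S6 is bonded to an ethyl group and to a methylene that carries the ester group. In partner B, C3 bears a methyl group, a double bond to O9 and a single bond to O1. O1 is joined to O4, and O4 carries H4. Two bonds must form: S6-O4 and H4-O9. Two must break: O4-O1 and O4-H4. O1-C3 rises to a double bond, and C3-O9 drops to a single bond. The outer oxygen O4 ends on sulfur, and H4 ends on O9.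

The forecaster reasoned that S6 should attack O4 as a nucleophile in one cyclic arrangement. It expected the ester group to make S6 somewhat less nucleophilic and to raise the barrier a little. The forecaster argued that a sulfide should still be a good nucleophile toward peroxide oxygen. It reasoned that bringing two molecules together should add a further cost in free energy. The forecaster reasoned that the proton transfer would lag behind the motion of the heavy atoms. It expected H4 to stay essentially bonded to O4 with only a slight stretch. It expected H4-O9 to be still a contact and not yet a forming covalent bond. It judged that a strongly exothermic step with a partly advanced oxygen transfer should pass through an early transition state.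

I turn to the calculation and take the proton. The path starts with O4-H4 measuring 0.99 Å at the reactant end of the path. Then comes O4-H4 measuring 1.01 Å at the transition state. The forecast of 1.02 Å for O4-H4 came out 0.01 Å too long, which counts as a hit.

I look across to the receiving oxygen. The optimised saddle point holds H4-O9 measuring 1.66 Å. The forecast of 1.65 Å for H4-O9 came out 0.01 Å too short, which counts as a hit. The path closes on H4-O9 measuring 1.01 Å at the product end of the path.

Now the heavy atoms. The peroxide link opens with O4-O1 measuring 1.43 Å at the reactant end of the path. At the saddle point I find O4-O1 measuring 1.83 Å at the transition state. The link to sulfur shows S6-O4 measuring 2.16 Å, and the path closes on S6-O4 measuring 1.52 Å at the product end of the path.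

How far has each bond come? Charges are IAO charges and bond orders are Wiberg bond orders in the IAO basis, at B3LYP-D3(BJ)/def2-SVP. In the forming pair, the bond order of H4-O9 at the transition state, 0.14, is smaller than that of S6-O4, 0.45. In the breaking pair, the bond order of O4-H4 at the transition state, 0.72, is larger than that of O4-O1, 0.50.

I put each change on a common scale. O4-O1 has covered 48% of the way to its product bond order at the transition state. S6-O4 has covered 37% of the way to its product bond order. H4-O9 has covered 16% of the way to its product bond order. O4-H4 has covered 7% of the way to its product bond order. On average the four forming and breaking bonds stand at 27% of their change in bond order. The blind forecast that the transition state would be early holds: this is an early transition state.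

I want the sequence too. The path has a single stage. Along the path S6-O4 changes before O4-H4, and along the path H4-O9 and O4-H4 change together. Along the path O4-H4 lags behind O4-O1.

Where does the charge go? Partner A has given up 0.44 e of charge at the transition state, and partner B has taken up 0.44 e of charge at the transition state. The sulfur atom carries S6 with a charge of 0.10 e at the reactant end of the path, then S6 with a charge of 0.41 e at the transition state. On the other side I find O1 with a charge of -0.17 e at the reactant end of the path, then O1 with a charge of -0.36 e at the transition state. I check the orbitals of the two partners as well. The gap from the HOMO of partner B to the LUMO of partner A at B3LYP-D3(BJ)/def2-SVP, 7.5 eV, is larger than the gap from the HOMO of partner A to the LUMO of partner B at B3LYP-D3(BJ)/def2-SVP, 5.7 eV.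

Now the height of the step. Unless something else is named, an energy here is a free energy (harmonic, 1 M) at ωB97M-V/def2-TZVP on geometries from B3LYP-D3(BJ)/def2-SVP in the gas phase and a barrier is counted from the separated molecules. The balance of the whole step is a reaction energy of -42.5 kcal/mol in free energy (harmonic, 1 M) between the separate, relaxed molecules of the two sides at ωB97M-V/def2-TZVP//B3LYP-D3(BJ)/def2-SVP in the gas phase. I go through the climb level by level. The barrier in free energy (harmonic, 1 M) above the separated molecules in the gas phase, always with the saddle point and the minima on both sides as optimised at B3LYP-D3(BJ)/def2-SVP, comes to 12.9 kcal/mol at B3LYP-D3(BJ)/def2-SVP, 19.4 kcal/mol at B3LYP/6-31G(d), 23.3 kcal/mol at ωB97X-D/6-311+G(d,p), 24.1 kcal/mol at ωB97X-D/def2-SVP and 25.4 kcal/mol at ωB97M-V/def2-TZVP. The blind forecast of 22.0 kcal/mol for the barrier in free energy (harmonic, 1 M) above the separated molecules at ωB97M-V/def2-TZVP//B3LYP-D3(BJ)/def2-SVP in the gas phase came out 3.4 kcal/mol too low.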